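`C[c:2]1[n:4][n:7][cH:8][n:3][n:1]1.C[C:10](C)=[CH2:6]>>C[C@:2]12[N:4]=[N:7][C@H:8]([N:3]=[N:1]1)[CH2:6][C:10]2(C)C`

`C[c:2]1[n:4][n:7][cH:8][n:3][n:1]1.CC(C)[C:10](C)=[CH2:6]>>CC(C)[C@@:10]1(C)[C@@:2]2(C)[N:4]=[N:7][C@H:8]([N:3]=[N:1]2)[CH2:6]1`

Each of the two reactions drawn here, read from left to right, is a Diels-Alder reaction of an azine with an alkene or allene.

The methyl member and the isopropyl member start from the same azine, a tetrazine, whose six-membered ring holds four nitrogens and two carbons. In this ring, C2 carries a methyl group and stands between N1 and N4, while C8 carries a hydrogen and stands between N3 and N7. The partner in each member is an alkene with a methylene end, C6, double-bonded to C10. In both members, C2-C10 forms and C8-C6 forms, so the alkene links the two ring carbons. The C10-C6 double bond drops to a single bond. N1-N3 and N4-N7 rise to double bonds, while C2-N1, C2-N4, N3-C8 and N7-C8 drop to single bonds. As drawn, no bond breaks. The changed group sits on C10, an atom that gains a new bond: the methyl member has two methyl groups on C10, and the isopropyl member has one methyl group and one isopropyl group. Each product is bicyclic, with C2 and C8 as bridgeheads joined by the N1-N3 bridge, the N4-N7 bridge and the C10-C6 bridge. All four nitrogens stay in the product.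

Both members' barriers are counted from the separated molecules; electronic energy and the gas phase apply to every barrier here; one set of geometries, from B3LYP-D3(BJ)/def2-SVP, serves both levels; which barrier is the lower is said only for gaps over 1.0 kcal/mol.

The methyl member's barrier stands at 21.5 kcal/mol and the isopropyl member's at 23.5 kcal/mol at B3LYP/def2-SVP: the two lie 2.0 kcal/mol apart, and the methyl member has the lower barrier.

At B3LYP-D3(BJ)/def2-SVP, the methyl member has a barrier of 10.6 kcal/mol and the isopropyl member one of 11.0 kcal/mol; with 0.4 kcal/mol between the two, the barriers are too close to call.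

The methyl member's barrier moves by -10.9 kcal/mol from B3LYP/def2-SVP to B3LYP-D3(BJ)/def2-SVP, the isopropyl member's by -12.5 kcal/mol: the gap (the isopropyl member's barrier less the methyl member's) goes from +2.0 kcal/mol to +0.4 kcal/mol and so moves by 1.6 kcal/mol.

Over 319 counted pairs, made of 277 reactions of this class, a gap moves by 0.9 kcal/mol in the median where a barrier moves by 10.9 kcal/mol (sizes alone), and by 2.1 kcal/mol or less in eight pairs of ten; of the 210 pairs with a called gap at B3LYP/def2-SVP the order is the same at B3LYP-D3(BJ)/def2-SVP for 143, the other way round for 3 and too close to call for 64; the class's count takes in this pair too.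

If a further pair of this class is in question, the estimate of the gap at B3LYP-D3(BJ)/def2-SVP is the gap at B3LYP/def2-SVP, to within 2.1 kcal/mol in eight cases of ten; a single barrier is another matter: its median move, 10.9 kcal/mol, is at least twice the gap's, 0.9 kcal/mol; how true either level is lies outside these numbers.

The gap of this pair moves by 1.6 kcal/mol, which lies within the 2.1 kcal/mol that covers eight cases of ten; the pair's order, called at B3LYP/def2-SVP, comes too close to call at B3LYP-D3(BJ)/def2-SVP.

How often such an estimate holds was counted on some computed cases of the class; for further cases it may hold less often.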